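I begin with what the forecaster could see, and what it could not. It could see the structures, the bonds that change, the level, the medium and the question put to it. It could see no number from the calculation. I start from the same place and read the drawing.

The step as drawn is `C/[N:2]=[N+:6](\C)[N-:5]C(=O)CC#N.N#CC[C:4]#[CH:8]>>C[N:2]1[N:6](C)[N:5](C(=O)CC#N)[C:4](CC#N)=[CH:8]1`.

As drawn, from left to right, this step is a 1,3-dipolar cycloaddition of an azimine to an alkyne.

Partner A is `C/[N:2]=[N+:6](\C)[N-:5]C(=O)CC#N`, which bears N2, N5 and N6, and partner B is `[CH:8]#[C:4]CC#N`, which bears C4 and C8.

I walk along partner A. N2 carries a methyl group and is drawn with a double bond to N6. N6 carries a methyl group and the formal positive charge. N5 carries the formal negative charge and an acyl group, and that acyl group ends in a cyanomethyl group. Now partner B. C8 is the terminal carbon and bears the hydrogen. C4 is the internal carbon and carries a cyanomethyl group. Two bonds form, N2-C8 and N5-C4. N2-N6 drops to a single bond. The product holds a five-membered ring of N2, N6, N5, C4 and C8, with a double bond between C4 and C8.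

Now the forecaster's line of thought. The forecaster reasoned that the acyl group on N5 would draw the negative charge into the carbonyl. It thought that this would leave N5 less nucleophilic and N2 the more active end. It judged the cyanomethyl group on the alkyne to be only weakly withdrawing. It concluded that partner B would be close to neutral. The forecaster expected the more nucleophilic end of partner A to bond to the terminal carbon C8. It expected N2-C8 to be the more advanced bond at the transition state. N5-C4 was expected to lag at the substituted carbon. The forecaster thought the acyl group would stabilise partner A. It assumed that partner B was not strongly activated. From these two points the forecaster inferred a figure for the barrier. The forecaster pictured the forming bonds as still stretched and the alkyne as only partly bent. It concluded that the transition state should be central.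

I turn to the calculation now. I fix the ground first: energies are given in electronic energy at ωB97X-D/def2-TZVP//B3LYP-D3(BJ)/def2-SVP in the gas phase, unless something else is named, and a barrier is counted from the complex of the two partners.

What kind of saddle point is this? It has a single imaginary frequency of 390i cm-1. The path has a single stage.

Next I look at the frontier orbitals of the pair. The gap from the HOMO of partner B to the LUMO of partner A at B3LYP-D3(BJ)/def2-SVP, 5.8 eV, is smaller than the gap from the HOMO of partner A to the LUMO of partner B at B3LYP-D3(BJ)/def2-SVP, 6.9 eV.

Then I split the cost of reaching the saddle point. The electronic distortion energy of partner A at B3LYP-D3(BJ)/def2-SVP in the gas phase, 11.3 kcal/mol, and that of partner B, 10.6 kcal/mol, are about the same. The 11.3 kcal/mol of electronic energy to distort partner A, the 10.6 kcal/mol of electronic energy to distort partner B and the electronic interaction energy of -19.9 kcal/mol between them add up to the barrier of 2.0 kcal/mol in electronic energy above the separated molecules at B3LYP-D3(BJ)/def2-SVP in the gas phase.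

The medium is my next question. Going from the gas phase to the SMD (solvation model based on density) continuum model of toluene at B3LYP-D3(BJ)/def2-SVP, in electronic energy, raises the barrier, counted from the separated molecules, by 1.8 kcal/mol. Going from the gas phase to the SMD (solvation model based on density) continuum model of acetonitrile at B3LYP-D3(BJ)/def2-SVP, in electronic energy, raises the barrier, counted from the separated molecules, by 4.4 kcal/mol.

I note what the whole step carries: a reaction energy of -48.8 kcal/mol in electronic energy between the minima at the two ends of the path at ωB97X-D/def2-TZVP//B3LYP-D3(BJ)/def2-SVP in the gas phase.

Now the number I came for. The calculation arrives at a 19.8 kcal/mol barrier in electronic energy above the complex of the two partners at ωB97X-D/def2-TZVP//B3LYP-D3(BJ)/def2-SVP in the gas phase. The blind forecast of 18.0 kcal/mol for the barrier in electronic energy above the complex of the two partners at ωB97X-D/def2-TZVP//B3LYP-D3(BJ)/def2-SVP in the gas phase lies 1.8 kcal/mol under the calculated value and counts as a hit.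

On to the geometry, one bond at a time. The optimised saddle point has N2-C8 measuring 2.06 Å at the transition state. The forecast of 2.15 Å for N2-C8 is 0.09 Å longer than the calculated value and counts as a hit.

Then the bond at N5. The computed geometry has N5-C4 measuring 2.19 Å. The forecast of 2.40 Å for N5-C4 is 0.21 Å longer than the calculated value.

I need the end point to judge those lengths. The finished ring has N2-C8 measuring 1.40 Å at the product end of the path and N5-C4 measuring 1.45 Å.

Next come the bond orders, and the bond orders are of Wiberg's kind, in the IAO basis, at B3LYP-D3(BJ)/def2-SVP. The forming pair shows an N2-C8 bond order of 0.39 at the transition state and an N5-C4 bond order of 0.29. The old frame shows an N2-N6 bond order of 1.33, an N6-N5 bond order of 1.23 and a C8-C4 bond order of 2.46.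

I put these on a scale. N2-C8 stands at 34% of its change in bond order, and N5-C4 stands at 29% of its change in bond order. On average the two forming bonds stand at 32% of their change in bond order. A further measure gives a synchronicity of 0.92 at the transition state. The motion at the saddle point adds one thing: of the stretching of the two forming bonds in the imaginary mode, N2-C8 makes up 50%.

Where on the path does the transition state stand? The blind forecast that the transition state would be central does not hold: the transition state is early.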